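To the forecaster, the first thing to weigh was the lone pair on a pyridine nitrogen with an ethoxy group right beside it. The step as drawn is `CCOc1cccc[n:8]1.C/C=C/[CH2:9][Br:3]>>C/C=C/[CH2:9][n+:8]1ccccc1OCC.[Br-:3]`. The step drawn here, read from left to right, is a Menshutkin-type alkylation of an azine at nitrogen by an alkyl halide. Partner A is `CCOc1cccc[n:8]1`, which bears N8, and partner B is `C/C=C/[CH2:9][Br:3]`, which bears Br3 and C9. In partner A, N8 belongs to a six-membered ring, and the ethoxy group stands on the ring carbon bonded to it. In partner B, C9 is a methylene carbon bonded to Br3 and to one end of the carbon-carbon double bond. N8-C9 forms and C9-Br3 breaks, so the ring nitrogen ends with a formal positive charge and bromide stands apart as an anion. The double bond and its methyl group remain as drawn on both sides, and the ethoxy group remains on its ring carbon.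

The forecaster reasoned that the ethoxy group would push electron density toward the nitrogen lone pair. It also expected the same group to obstruct the approach of the electrophile at N8. The forecaster judged that this obstruction would outweigh the electronic gain. The double bond next to C9 should stabilise the positive charge developing at that carbon. The forecaster argued that this would bring the barrier down and favour a stretched carbon-bromine bond with the new nitrogen-carbon bond still long. The polar medium was expected to ease the step further. The forecaster concluded that the transition state would be central. It guessed a definite length for each of the two bonds. It guessed a barrier as well, slightly above what an unsubstituted pyridine would give.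

The calculation locates a saddle point with a single imaginary frequency of 241i cm-1, and the path runs in one stage. The motion along that mode involves both partners. N8-C9 makes up 53% of the stretching of the two forming and breaking bonds in the imaginary mode, and C9-Br3 makes up 47% of the stretching of the two forming and breaking bonds in the imaginary mode.

The two ends of the path give the scale for the distances. Partner B starts with a C9-Br3 distance of 2.03 Å at the reactant end of the path, and the product carries an N8-C9 distance of 1.49 Å at the product end of the path. Now the breaking bond at the saddle point. The optimised structure has a C9-Br3 distance of 2.63 Å at the transition state, and the forecast of 2.45 Å for C9-Br3 came out 0.18 Å too short. The forming bond appears in the same structure with an N8-C9 distance of 2.36 Å, and the forecast of 2.15 Å for N8-C9 came out 0.21 Å too short.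

How far have the two bonds come in electronic terms? The bond orders are of Wiberg's kind, in the IAO basis and the charges are IAO charges. The saddle point has a bond order of 0.20 for N8-C9 at the transition state and a bond order of 0.37 for C9-Br3. Against the two ends of the path, N8-C9 has made 21% of its change in bond order, while C9-Br3 has made 60% of its change in bond order. On average the two forming and breaking bonds stand at 40% of their change in bond order, and the structure has a synchronicity of 0.52 at the transition state. The blind forecast that the transition state would be central holds: this is a central transition state.

Charge moves between the partners as well: partner A has given up 0.18 e of charge at the transition state, and partner B has taken up 0.18 e of charge at the transition state. The frontier orbitals of the two molecules offer a further comparison. The gap from the HOMO of partner B to the LUMO of partner A at B3LYP-D3(BJ)/ma-def2-SVP (with p functions on hydrogen), 6.0 eV, is larger than the gap from the HOMO of partner A to the LUMO of partner B at B3LYP-D3(BJ)/ma-def2-SVP (with p functions on hydrogen), 5.5 eV.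

The remaining question is the energy of the step. Unless something else is named, an energy here is an electronic energy with zero-point energy at B3LYP-D3(BJ)/ma-def2-SVP (with p functions on hydrogen) in a conductor-like polarizable continuum model of acetonitrile, and a barrier is counted from the separated molecules; the geometries were optimised in that medium too. Over the whole step, the calculation gives a -17.6 kcal/mol reaction energy in electronic energy with zero-point energy between the separate, relaxed molecules of the two sides at B3LYP-D3(BJ)/ma-def2-SVP (with p functions on hydrogen) in a conductor-like polarizable continuum model of acetonitrile.

The continuum enters the climb directly. Going from the gas phase to a conductor-like polarizable continuum model of acetonitrile at B3LYP-D3(BJ)/ma-def2-SVP (with p functions on hydrogen), both on the geometries optimised in a conductor-like polarizable continuum model of acetonitrile, in electronic energy, lowers the barrier, counted from the separated molecules, by 11.2 kcal/mol. For a second medium, going from the gas phase to a conductor-like polarizable continuum model of dichloromethane at B3LYP-D3(BJ)/ma-def2-SVP (with p functions on hydrogen), both on the geometries optimised in a conductor-like polarizable continuum model of acetonitrile, in electronic energy, lowers the barrier, counted from the separated molecules, by 9.8 kcal/mol. For a third, going from the gas phase to a conductor-like polarizable continuum model of water at B3LYP-D3(BJ)/ma-def2-SVP (with p functions on hydrogen), both on the geometries optimised in a conductor-like polarizable continuum model of acetonitrile, in electronic energy, lowers the barrier, counted from the separated molecules, by 11.4 kcal/mol.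

The height of the climb also depends on the functional applied to the same structures. One functional gives a 16.9 kcal/mol barrier in electronic energy with zero-point energy above the separated molecules at M06-2X/def2-TZVP//B3LYP-D3(BJ)/ma-def2-SVP (with p functions on hydrogen) in a conductor-like polarizable continuum model of acetonitrile. A second gives a 13.5 kcal/mol barrier in electronic energy with zero-point energy above the separated molecules at PBE0-D3(BJ)/def2-TZVP//B3LYP-D3(BJ)/ma-def2-SVP (with p functions on hydrogen) in a conductor-like polarizable continuum model of acetonitrile. A third gives a 14.7 kcal/mol barrier in electronic energy with zero-point energy above the separated molecules at ωB97X-D/def2-TZVP//B3LYP-D3(BJ)/ma-def2-SVP (with p functions on hydrogen) in a conductor-like polarizable continuum model of acetonitrile. The remaining figure is a 7.7 kcal/mol barrier in electronic energy with zero-point energy above the separated molecules at B3LYP-D3(BJ)/ma-def2-SVP (with p functions on hydrogen) in a conductor-like polarizable continuum model of acetonitrile. The blind forecast of 21.0 kcal/mol for the barrier in electronic energy with zero-point energy above the separated molecules at B3LYP-D3(BJ)/ma-def2-SVP (with p functions on hydrogen) in a conductor-like polarizable continuum model of acetonitrile came out 13.3 kcal/mol too high.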